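The question is which bonds change, and how high the barrier is, in the step `O=[S:2]1(=O)[CH2:1][CH:9]=[C:3](Oc2ccccc2)[CH2:6]1>>O=[S:2]=O.c1ccc(O[C:3]([CH:9]=[CH2:1])=[CH2:6])cc1`.

The reactant `O=[S:2]1(=O)[CH2:1][CH:9]=[C:3](Oc2ccccc2)[CH2:6]1` is a five-membered ring of four carbons and one sulfur. S2 carries two oxygens, each doubly bonded, and its two ring neighbours are the methylene carbons C1 and C6. C1 is bonded to C9, which bears one hydrogen. C6 is bonded to C3, which bears the phenoxy group. C9 and C3 are joined by the one carbon-carbon double bond of the ring. The two sides of the sulfur are therefore different: C6 has the oxygen-bearing carbon as its neighbour, and C1 has the hydrogen-bearing carbon.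

On the product side stand `O=[S:2]=O`, sulfur dioxide, and the diene `[CH2:1]=[CH:9][C:3](=[CH2:6])Oc1ccccc1`. Every species on both sides is neutral, with no formal charge on any atom. Sulfur leaves with both of its oxygens and with no carbon attached, so each of its two bonds to carbon has to go. C1-S2 breaks, and C6-S2 breaks in the same step. No new bond forms between two atoms that were apart in the reactant. The four carbons stay linked as the chain C1, C9, C3, C6, and the changes along that chain are changes of bond order. C1-C9 rises to a double bond, C3-C6 rises to a double bond, and C9-C3 drops to a single bond. The phenoxy group stays on C3, which in the diene is an inner carbon of the chain, and its phenyl ring and carbon-oxygen bonds stand outside the list of changing bonds. The structures settle which bonds change; the height of the barrier has to come from the calculation.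

No structure was relaxed in a solvent: each number there rests on single points at the gas-phase geometries and is set against the gas phase; energies are electronic, at B3LYP-D3(BJ)/def2-SVP, the barrier counted from the minimum at the reactant end of the path; 0.5 kcal/mol or less counts as about the same. The calculation gives this step a barrier of 16.3 kcal/mol in the gas phase. In the conductor-like model acetonitrile raises the barrier by 1.3 kcal/mol and toluene raises it by 0.9 kcal/mol. In SMD acetonitrile raises the barrier by 1.5 kcal/mol and toluene raises it by 1.0 kcal/mol. For each solvent the two continuum models, the conductor-like one and SMD, give barriers within 0.5 kcal/mol of each other. Charges are IAO charges. The labelled atoms are the sulfur S2 and the ring carbons C1, C9, C3 and C6 as drawn, and at them C1-S2 and C6-S2 break, C1-C9 and C3-C6 rise to double bonds, and C9-C3 drops to a single bond. Signs aside, the labelled atoms bear 0.60 e less charge at the transition state than at the reactant end of the path. Take 100 steps computed alike whose labelled atoms bear over 0.10 e less charge, signs aside, at the transition state: acetonitrile in the conductor-like model lowers the barrier in 31 of them, leaves it about the same in 35 and raises it in 34; this step is among the 34 with the higher barrier; in SMD acetonitrile raises this step's barrier. With the geometries unchanged, a better level, ωB97M-V/def2-TZVP, gives this step a gas-phase barrier of 32.1 kcal/mol.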